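Question: what barrier does the step `Clc1ccccc1[C@@:6]12[CH:7]=[CH:2][C@@H:8]([CH:9]=[CH:4]1)[CH2:10][CH2:11]2>>Clc1ccccc1-[c:6]1[cH:7][cH:2][cH:8][cH:9][cH:4]1.[CH2:10]=[CH2:11]` have at each of the three levels of theory available for it, and what does each change of level do to that barrier?

The bridgehead C6 carries a phenyl ring with a chlorine on the carbon next to the point of attachment, and the other bridgehead, C8, carries a hydrogen. Three bridges join these two atoms: C7 and C2 with a double bond between them, C4 and C9 with a double bond between them, and the saturated pair C11 and C10. The two bonds that break, C6-C11 and C8-C10, tie the saturated bridge to the bridgeheads. C10-C11 rises to a double bond and leaves as ethene. The six carbons C6, C7, C2, C8, C9 and C4 remain as a benzene ring that bears the chlorinated phenyl group.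

As drawn, from left to right, this step is a retro-Diels-Alder loss of an alkene from a bicyclooctadiene to an arene.

The saddle point and the minima on both sides were optimised at B3LYP-D3(BJ)/def2-SVP in the gas phase. Every other level in this answer is a single point on those structures. Three things are open. What does each single-point level do to the barrier? How high is the barrier at each level? What is the reaction energy at each level?

For all that comes now, barriers are counted from the reactant at its lowest located minimum; unless something else is named they are given in electronic energy, in the gas phase, at B3LYP-D3(BJ)/def2-SVP.

Taking the single points in turn, in electronic energy in the gas phase, the change from B3LYP-D3(BJ)/def2-SVP to M06-2X/6-311+G(d,p)//B3LYP-D3(BJ)/def2-SVP raises the barrier, counted from the reactant at its lowest located minimum, by 4.4 kcal/mol. Then comes the other single point: in electronic energy in the gas phase, the change from B3LYP-D3(BJ)/def2-SVP to ωB97X-D/6-311+G(d,p)//B3LYP-D3(BJ)/def2-SVP raises the barrier, counted from the reactant at its lowest located minimum, by 6.5 kcal/mol.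

The barriers themselves come next, in the same order of levels. Keeping the structures of the saddle point and of the minima on both sides as B3LYP-D3(BJ)/def2-SVP gave them, the barrier in electronic energy above the reactant at its lowest located minimum in the gas phase is 29.0 kcal/mol at B3LYP-D3(BJ)/def2-SVP, 33.4 kcal/mol at M06-2X/6-311+G(d,p) and 35.6 kcal/mol at ωB97X-D/6-311+G(d,p).

The last open question concerns the two sides of the step, the starting bicycle on one and the arene with ethene on the other. The calculation gives a -6.0 kcal/mol reaction energy in electronic energy between the separate, relaxed molecules of the two sides at B3LYP-D3(BJ)/def2-SVP in the gas phase. Next in the same order stands a -2.1 kcal/mol reaction energy in electronic energy between the separate, relaxed molecules of the two sides at M06-2X/6-311+G(d,p)//B3LYP-D3(BJ)/def2-SVP in the gas phase. The remaining single point gives a -2.9 kcal/mol reaction energy in electronic energy between the separate, relaxed molecules of the two sides at ωB97X-D/6-311+G(d,p)//B3LYP-D3(BJ)/def2-SVP in the gas phase.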